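The question is how high the barrier of the step `n1c(n(CCCCO)[c:5]([Cl:1])c1Cl)Cn1c2cnccc2n(C2CC2)c1=O.C1CC[NH:4]C1>>[c:5]1([NH+:4]2CCCC2)n(c(nc1Cl)Cn1c(=O)n(C2CC2)c2c1cncc2)CCCCO.[Cl-:1]` stands and how long C5-N4 and C5-Cl1 are at its transition state.

On first sight of the structures the forecaster thought the chlorine-bearing ring electron-rich, and it judged C5 a poor electrophilic position. It reasoned that C5 lies next to the alkylated ring nitrogen, and it thought that this nitrogen would donate its lone pair into the ring.

In kind, the step is an attack of a neutral amine at a heteroaryl carbon that carries chlorine.

The substrate `Clc1nc(n(CCCCO)[c:5]1[Cl:1])Cn1c(n(c2ccncc12)C1CC1)=O` carries chlorine on two neighbouring ring carbons, and Cl1 is the chlorine on C5. The pyrrolidine `C1CCC[NH:4]1` is a saturated ring of five atoms. Its nitrogen N4 bears one hydrogen. C5-N4 forms and C5-Cl1 breaks, and the products are the ammonium ion `[NH+]1(CCCC1)c1c(nc(n1CCCCO)Cn1c(n(C2CC2)c2ccncc12)=O)Cl` and chloride `[Cl-]`.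

The forecaster judged a stable addition intermediate unlikely, and it expected a single step in which both bonds change. The forecaster reasoned that the developing charges would be held only by their mutual attraction. It reasoned that this charge separation would make the transition state late. It expected C5-N4 to be close to a normal bond to an ammonium nitrogen but longer than one, and it expected C5-Cl1 to be stretched well beyond its normal length. The barrier should pay for disrupting the aromatic ring and for separating charge.

The neural network potential OrbMol v2 gave both geometries and energies. The scale is gas-phase electronic energy, from the separate molecules, if nothing else is said.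

The height of the step is the first thing to settle. For the attack of N4 on C5 the calculation yields a 31.4 kcal/mol barrier. The blind forecast of 42.0 kcal/mol for the barrier was 10.6 kcal/mol too high. The barrier comes from a single initial conformer.

The geometry of the saddle point comes next. Bond orders (Wiberg) and charges were taken from GFN2-xTB.

Take the bond that forms. The product has C5-N4 measuring 1.43 Å in the path's last minimum, and the saddle point has C5-N4 measuring 1.77 Å in the transition structure. The forecast of 1.68 Å for C5-N4 turned out 0.09 Å too short. The same structure carries a C5-N4 bond order of 0.53.

Now the bond that breaks. The optimised saddle point shows a C5-Cl1 bond order of 0.73. The reactant shows C5-Cl1 at 1.70 Å at the path's start, and the saddle point shows C5-Cl1 of length 1.93 Å at the transition state. The guess of 2.35 Å for C5-Cl1 ended up 0.42 Å too long. The potential was built to copy ωB97M-V in def2-TZVPD. The energy of the saddle point was lowered by three tenths of a kcal/mol, a correction fitted to DFT on like steps.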